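`C/[CH:8]=[C:9](/C)[C:2]1=[N:3][C:6]1(C)C`

I start with the drawing and stay with it for a while. The reactant holds a three-membered ring with a double bond in it. C2, N3 and C6 are the ring atoms, and C2-N3 is the double bond. C6 carries two methyl groups. C2 carries an open alkene chain. C9 sits on C2 and bears a methyl group. C9 is double-bonded to C8, and C8 bears a methyl group and a hydrogen.

The reaction as drawn is `C/[CH:8]=[C:9](/C)[C:2]1=[N:3][C:6]1(C)C>>C[CH:8]1[C:2]([N:3]=[C:6](C)C)=[C:9]1C`.

On the product side I find a three-membered ring again. This ring is all carbon. Its atoms are C2, C8 and C9. C8 still bears its methyl group and its hydrogen, and C9 still bears its methyl group. N3 now hangs on C2 as part of a side chain, and C6 stands at the end of that chain with its two methyl groups.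

Now I list the changes. C2-C8 forms. C6-C2 breaks. C9-C8 drops to a single bond. C2-C9 rises to a double bond. C2-N3 drops to a single bond. C6-N3 rises to a double bond. One bond forms, one breaks, and the other four change their order.

For energies and bond orders I turn to the calculation. Unless something else is named, an energy here is an electronic energy at B3LYP-D3(BJ)/def2-SVP in the gas phase, and a barrier is counted from the minimum at the reactant end of the path. The charges are IAO charges and the bond orders are of Wiberg's kind, in the IAO basis.

I take C2-C8 and C6-C2 as my two gauges. 2% into the stretch of the path in which the bonds change, the electronic energy at B3LYP-D3(BJ)/def2-SVP in the gas phase stands at 41.4 kcal/mol above the minimum at the reactant end of the path; C2-C8 is 2.11 Å long (bond order 0.10), C6-C2 is 1.45 Å long (0.95).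

Where does the transition state lie? The transition state comes at 63% of the stretch of the path in which the bonds change. There I read C2-C8 and C6-C2 once more. 63% into the stretch of the path in which the bonds change, the electronic energy at B3LYP-D3(BJ)/def2-SVP in the gas phase stands at 71.6 kcal/mol above the minimum at the reactant end of the path; C2-C8 is 1.58 Å long (bond order 0.79), C6-C2 is 1.69 Å long (0.55).

The point at 63% of that stretch is not the path's end: its energy stands 58.7 kcal/mol above the minimum at the product end of the path. The step carries a 12.9 kcal/mol reaction energy in electronic energy between the minima at the two ends of the path at B3LYP-D3(BJ)/def2-SVP in the gas phase.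

How high is the saddle point? The calculation finds a barrier in electronic energy above the minimum at the reactant end of the path at B3LYP-D3(BJ)/def2-SVP in the gas phase that comes to 71.6 kcal/mol. Beside it stands a barrier in electronic energy above the minimum at the reactant end of the path at ωB97M-V/def2-TZVP//B3LYP-D3(BJ)/def2-SVP in the gas phase that comes to 73.7 kcal/mol.

Do C2-C8 and C6-C2 change together, or one after the other? Along the path C6-C2 lags behind C2-C8.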